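`C/[N+:8]([CH2-:7])=[CH:2]\C#N.FC(F)(F)[C:4]#[CH:1]>>C[N:8]1[CH2:7][C:4](C(F)(F)F)=[CH:1][C@H:2]1C#N`

`C/[N+:8]([CH2-:7])=[CH:2]\C#N.N#C[C:4]#[CH:1]>>C[N:8]1[CH2:7][C:4](C#N)=[CH:1][C@H:2]1C#N`

The two reactions shown share their class: either one, taken from left to right as drawn, is a 1,3-dipolar cycloaddition of an azomethine ylide to an alkyne.

One group separates the two structures: the substituent on C4 of the alkyne, a trifluoromethyl group in the trifluoromethyl member and a cyano group in the cyano member. The left-hand side of each member holds two molecules. One is the azomethine ylide, in which N8 carries a methyl group and a positive formal charge, C7 is a methylene end with a negative formal charge, and C2, doubly bonded to N8, bears a cyano group that belongs to both members. The other is the alkyne, with a hydrogen on C1 and the varied group on C4. The right-hand side of each member is one molecule, holding a ring of five atoms, one of them a nitrogen. That ring runs N8, C7, C4, C1, C2. Two bonds are new on this side, C2-C1 and C7-C4. C1-C4 drops from a triple to a double bond, the carbon-nitrogen double bond of the ylide is a single bond here, and the formal charges are gone. The varied group stands directly on C4 on both sides, and C4 is an end of both C1-C4 and C7-C4.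

One definition serves both members: right-hand side less left-hand side, taken between the separate, relaxed molecules of the two sides; which member has the lower, that is the more negative, reaction energy is said only for differences above 1.0 kcal/mol; only the medium changes; the reaction energies stay electronic and at B3LYP-D3(BJ)/def2-SVP; the same structures, those optimised in the gas phase, are used in both media. The trifluoromethyl member has a reaction energy of -79.6 kcal/mol in the gas phase, the cyano member one of -72.3 kcal/mol; the trifluoromethyl member's reaction energy is the lower of the two, by 7.3 kcal/mol. In a conductor-like polarizable continuum model of toluene, -77.0 kcal/mol is computed as the reaction energy of the trifluoromethyl member, -70.3 kcal/mol as that of the cyano member; the difference comes to 6.7 kcal/mol, and the lower value belongs to the trifluoromethyl member. The cyano member's reaction energy less the trifluoromethyl member's equals the energy of an exchange on paper, in which the cyano member's reaction runs forwards and the trifluoromethyl member's backwards. The trifluoromethyl member's reaction energy shifts by +2.6 kcal/mol between the gas phase and the conductor-like model of toluene; the cyano member's shifts by +2.0 kcal/mol; that takes the difference from +7.3 kcal/mol to +6.7 kcal/mol: a change of 0.6 kcal/mol. For this class the count runs over 545 pairs, which draw on 374 reactions: this change of medium shifts a reaction energy by 2.3 kcal/mol and the difference within a pair by 0.4 kcal/mol, median sizes; in eight pairs out of ten the difference changes by at most 0.8 kcal/mol; of 468 pairs with a lower member in the gas phase, that member is still the lower in the conductor-like model of toluene in 462, the other one in none, and the call is too close in 6; that count includes this pair. For one more pair from the class, estimate the difference in the conductor-like model of toluene by the one in the gas phase; eight times out of ten the two lie within 0.8 kcal/mol; the lower member stays the lower in 462 of 468 pairs that can be ranked; single reaction energies are shifted at least twice as much, 2.3 kcal/mol against 0.4 kcal/mol in the median; the 0.8 kcal/mol reflects how the differences scatter, not how accurate the continuum model is. Held against that rule, this pair's difference changes by 0.6 kcal/mol, within the rule's 0.8 kcal/mol; and the trifluoromethyl member keeps the lower reaction energy from the gas phase to the conductor-like model of toluene.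

How often such an estimate holds was counted on some computed cases of the class; for further cases it may hold less often.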